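`C[C@H]1[C@H](S(C)(=O)=O)[C@@H:9]2[CH:7]=[N:2][C@H:8]1[N:3]=[N:5]2`

Reading the drawing: the methylsulfonyl group sits on the ring carbon bonded to C9, and the methyl group sits on the ring carbon bonded to C8. C9 and C8 are the two bridgeheads, and both carry the azo bridge of N5 and N3. C8 also carries N2, while C9 carries C7. Neither substituent stands directly on a bridgehead.

The step as drawn: `C[C@H]1[C@H](S(C)(=O)=O)[C@@H:9]2[CH:7]=[N:2][C@H:8]1[N:3]=[N:5]2>>C[C@H]1[C@H](S(C)(=O)=O)[CH:9]=[CH:7][N:2]=[CH:8]1.[N:5]#[N:3]`.

As drawn, from left to right, this step is a retro-Diels-Alder loss of dinitrogen from the bicyclic adduct of an azine and an alkene.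

Two bonds break, C9-N5 and N3-C8, and the pair N5 and N3 leaves as dinitrogen. N5-N3 rises to a triple bond. C9-C7 rises to a double bond, C8-N2 rises to a double bond, and N2-C7 drops to a single bond. The product ring has six members.

The forecaster reasoned that dinitrogen is an extraordinarily stable molecule and that the ring left behind gains conjugation. It argued that the two saturated carbons interrupt that conjugation, so the driving force should fall short of what a fully conjugated ring would give. For the barrier, the forecaster reasoned that a six-electron path is allowed and that growing conjugation should help the transition state. It expected the methyl and methylsulfonyl groups to have small effects, on the mistaken view that both sit on carbons remote from the breaking bonds, when those carbons are in fact bonded directly to C8 and C9.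

Now the energies. What follows is electronic energy at ωB97M-V/def2-TZVP on geometries from B3LYP-D3(BJ)/def2-SVP in the gas phase, with each barrier counted from the reactant at its lowest located minimum, wherever nothing else is named.

The saddle point comes with a barrier that comes to 10.6 kcal/mol above the reactant at its lowest located minimum, in electronic energy at ωB97M-V/def2-TZVP//B3LYP-D3(BJ)/def2-SVP in the gas phase.

The blind forecast of 24.0 kcal/mol for the barrier in electronic energy above the reactant at its lowest located minimum at ωB97M-V/def2-TZVP//B3LYP-D3(BJ)/def2-SVP in the gas phase turned out 13.4 kcal/mol too high.

Next, the kind of energy. Zero-point energy gives a barrier that comes to 8.7 kcal/mol above the reactant at its lowest located minimum, in electronic energy with zero-point energy at ωB97M-V/def2-TZVP//B3LYP-D3(BJ)/def2-SVP in the gas phase. Enthalpy gives a barrier that comes to 8.9 kcal/mol above the reactant at its lowest located minimum, in enthalpy at ωB97M-V/def2-TZVP//B3LYP-D3(BJ)/def2-SVP in the gas phase. Free energy gives a barrier that comes to 8.5 kcal/mol above the reactant at its lowest located minimum, in free energy (harmonic, 1 atm) at ωB97M-V/def2-TZVP//B3LYP-D3(BJ)/def2-SVP in the gas phase.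

The standard state of a free energy for a dissolved species is the reference concentration at which each species is counted, conventionally unit molarity, in place of a fixed pressure. On that reference the Grimme route shows a barrier that comes to 8.5 kcal/mol above the reactant at its lowest located minimum, in free energy (low modes after Grimme, 1 M) at ωB97M-V/def2-TZVP//B3LYP-D3(BJ)/def2-SVP in the gas phase.

Then the method. Level after level on the same structures (the saddle point and the minima on both sides, from B3LYP-D3(BJ)/def2-SVP), the barrier in electronic energy above the reactant at its lowest located minimum in the gas phase reads 6.8 kcal/mol at B3LYP-D3(BJ)/def2-SVP, 9.3 kcal/mol at M06-2X/6-311+G(d,p), 9.1 kcal/mol at M06-2X/def2-TZVP, 10.6 kcal/mol at ωB97X-D/6-311+G(d,p) and 10.6 kcal/mol at ωB97M-V/def2-TZVP.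

Solvent comes last: the barrier, counted from the reactant at its lowest located minimum, rises by 2.0 kcal/mol on the way from the gas phase into the SMD (solvation model based on density) continuum model of acetonitrile, at B3LYP-D3(BJ)/def2-SVP, in electronic energy. Then the second solvent: the barrier, counted from the reactant at its lowest located minimum, moves by 1.0 kcal/mol on the way from the gas phase into the SMD (solvation model based on density) continuum model of toluene, at B3LYP-D3(BJ)/def2-SVP, in electronic energy: the two values count as about the same.

The path ends with a -33.8 kcal/mol reaction energy between the minima at the two ends of the path, in electronic energy at ωB97M-V/def2-TZVP//B3LYP-D3(BJ)/def2-SVP in the gas phase. The separated products show a -35.5 kcal/mol reaction energy between the separate, relaxed molecules of the two sides, in electronic energy at ωB97M-V/def2-TZVP//B3LYP-D3(BJ)/def2-SVP in the gas phase.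

The blind forecast of -45.0 kcal/mol for the reaction energy in electronic energy between the separate, relaxed molecules of the two sides at ωB97M-V/def2-TZVP//B3LYP-D3(BJ)/def2-SVP in the gas phase turned out 9.5 kcal/mol too low.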